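Question: for the step `N#Cc1ccc([C:4]2=[C:6](Cl)[C@H:9]3CC[C@@H:2]2[C:8]3=[O:1])cc1>>N#Cc1ccc([C:4]2=[CH:2]CC[CH:9]=[C:6]2Cl)cc1.[C-:8]#[O+:1]`, how high is the barrier, and how far does that number differ from one level of theory to the next?

Answer: C9-C8 and C2-C8 have to break, and no other bond is lost. No two atoms that stand apart in the reactant end up bonded. C9-C6 rises to a double bond, C4-C2 rises to a double bond, C6-C4 drops to a single bond, and C8-O1 rises to the triple bond of carbon monoxide. In the drawn reactant, the carbonyl carbon C8 is a one-atom bridge between C2 and C9 of a six-membered ring. C4 carries the cyanophenyl ring and C6 carries the chlorine. With the bridge gone, the six-membered ring remains and holds two double bonds. As drawn, from left to right, this step is a cheletropic loss of carbon monoxide from a cyclic ketone to a diene.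

The saddle point and the minima on both sides were optimised at B3LYP-D3(BJ)/def2-SVP, and every other level in this answer is a single point on those geometries. What barrier does the level of the geometries give? What do the other levels give for this saddle point? What does each level give for the reaction energy? By how much does each barrier stand apart from the one at the level of the geometries?

Unless something else is named, an energy here is an electronic energy at B3LYP-D3(BJ)/def2-SVP in the gas phase, and a barrier is counted from the reactant at its lowest located minimum. The climb to the saddle point comes out as a 36.2 kcal/mol barrier in electronic energy above the reactant at its lowest located minimum at B3LYP-D3(BJ)/def2-SVP in the gas phase. The calculation next gives a 35.7 kcal/mol barrier in electronic energy above the reactant at its lowest located minimum at M06-2X/6-311+G(d,p)//B3LYP-D3(BJ)/def2-SVP in the gas phase. Beside it stands a 40.6 kcal/mol barrier in electronic energy above the reactant at its lowest located minimum at ωB97X-D/6-311+G(d,p)//B3LYP-D3(BJ)/def2-SVP in the gas phase. With the second basis set comes a 40.2 kcal/mol barrier in electronic energy above the reactant at its lowest located minimum at PBE0-D3(BJ)/def2-TZVP//B3LYP-D3(BJ)/def2-SVP in the gas phase. The last of the barriers is a 38.3 kcal/mol barrier in electronic energy above the reactant at its lowest located minimum at ωB97M-V/def2-TZVP//B3LYP-D3(BJ)/def2-SVP in the gas phase.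

Now the reaction energies: what does it cost to reach the diene and carbon monoxide as separate molecules? The answer starts with a 13.3 kcal/mol reaction energy in electronic energy between the separate, relaxed molecules of the two sides at B3LYP-D3(BJ)/def2-SVP in the gas phase. Next comes a 7.5 kcal/mol reaction energy in electronic energy between the separate, relaxed molecules of the two sides at M06-2X/6-311+G(d,p)//B3LYP-D3(BJ)/def2-SVP in the gas phase. Beside it stands an 11.9 kcal/mol reaction energy in electronic energy between the separate, relaxed molecules of the two sides at ωB97X-D/6-311+G(d,p)//B3LYP-D3(BJ)/def2-SVP in the gas phase. With the second basis set comes a 19.1 kcal/mol reaction energy in electronic energy between the separate, relaxed molecules of the two sides at PBE0-D3(BJ)/def2-TZVP//B3LYP-D3(BJ)/def2-SVP in the gas phase. The last of the reaction energies is an 8.7 kcal/mol reaction energy in electronic energy between the separate, relaxed molecules of the two sides at ωB97M-V/def2-TZVP//B3LYP-D3(BJ)/def2-SVP in the gas phase.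

That leaves the shifts of the barrier against the level of the geometries, taken in the same order of levels. To begin, in electronic energy in the gas phase, the change from B3LYP-D3(BJ)/def2-SVP to M06-2X/6-311+G(d,p)//B3LYP-D3(BJ)/def2-SVP moves the barrier, counted from the reactant at its lowest located minimum, by 0.4 kcal/mol, which counts as about the same. Next, in electronic energy in the gas phase, the change from B3LYP-D3(BJ)/def2-SVP to ωB97X-D/6-311+G(d,p)//B3LYP-D3(BJ)/def2-SVP raises the barrier, counted from the reactant at its lowest located minimum, by 4.4 kcal/mol. Then, in electronic energy in the gas phase, the change from B3LYP-D3(BJ)/def2-SVP to PBE0-D3(BJ)/def2-TZVP//B3LYP-D3(BJ)/def2-SVP raises the barrier, counted from the reactant at its lowest located minimum, by 4.0 kcal/mol. Finally, in electronic energy in the gas phase, the change from B3LYP-D3(BJ)/def2-SVP to ωB97M-V/def2-TZVP//B3LYP-D3(BJ)/def2-SVP raises the barrier, counted from the reactant at its lowest located minimum, by 2.1 kcal/mol.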